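How far along its path does the saddle point of this step lie, how does that go with the reaction energy, and does this step go with its class?

In the reaction as drawn, `COC(=O)[C:7]1=[CH:9][CH:6]=[CH:3][CH2:10][S:5](=O)(=O)[CH2:4]1>>COC(=O)[C:7](/[CH:9]=[CH:6]\[CH:3]=[CH2:10])=[CH2:4].O=[S:5]=O`, a methyl ester group sits on C7, and C7 is bonded directly to C4, one of the two methylene carbons held by the sulfur. The other methylene carbon is C10, and its carbon neighbour C3 carries one hydrogen and no other group. S5 bears two oxygens and is bonded to both C4 and C10. C4 and C10 carry hydrogens and no other group, and C9 and C6 carry one hydrogen each. The ester group is therefore the one substituent on the carbon skeleton, and it stands next to C4, whereas C10 has no substituent on the carbon beside it. The reactant has a seven-membered ring, made up of S5 and six carbons in the order C4, C7, C9, C6, C3, C10. This ring holds two carbon-carbon double bonds, one between C7 and C9 and one between C3 and C6, and these are linked through the single bond C6-C9.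

As drawn, from left to right, this step is a cheletropic loss of sulfur dioxide from a 2,7-dihydrothiepine 1,1-dioxide to a hexa-1,3,5-triene whose middle double bond is cis along the chain.

Two bonds break in this step, C10-S5 and C4-S5. Both are bonds to S5, so the sulfur leaves with its two oxygens as `O=S=O`, and the ring opens. No bond forms between atoms that were unbonded in the reactant. The six carbons stay linked in the same order as one open chain, `[CH2:10]=[CH:3]/[CH:6]=[CH:9]\[C:7](=[CH2:4])C(=O)OC`, with the ester group still on C7. Along that chain the drawn bonds change places. C7-C4 rises to a double bond, C6-C9 rises to a double bond, and C10-C3 rises to a double bond. C9-C7 drops to a single bond, and C3-C6 drops to a single bond. C4 and C10 are now the two methylene ends of the chain. C4 is bonded to C7, which holds the ester group, and C10 is bonded to C3, which holds a hydrogen.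

Energies are electronic, at B3LYP-D3(BJ)/def2-SVP in the gas phase, counted from the minimum at the reactant end of the path; how far a bond has come means the share made of its change in Wiberg bond order between the path's two ends. The step has a barrier of 21.0 kcal/mol and a reaction energy of +11.4 kcal/mol. The saddle point has C10-S5 at 2.55 Å (bond order 0.18) and C4-S5 at 2.22 Å (bond order 0.35). At the saddle point the two breaking bonds have come 64% of their way on the mean; its class, 106 steps computed alike, has a median of 64%, with eight of ten from 59% to 67%: this step lies inside that span. Cut in two at their median reaction energy, +12.3 kcal/mol, these steps part so: the less uphill half has its saddle points at a median of 63%, the other half at 65%: 2 points apart, the less uphill half the less far along, but step by step the tie is weak (a correlation of +0.47 between reaction energy and progress; under +0.50): in this class the two halves do not part clearly; this step is of the less uphill half. Three classes computed alike, in the order of their median reaction energies, each with that median and with the median of how far the bonds have come at its saddle points: a 1,3-dipolar cycloaddition of a diazo compound to an alkyne, 277 steps: -44.4 kcal/mol, 26%; a 1,3-dipolar cycloaddition of a diazo compound to an alkene, 680 steps: -23.1 kcal/mol, 34%; this step's class, 106 steps: +12.3 kcal/mol, 64%. A next step of this step's class has 5 points to allow for around the class's median: eight of ten or more of its steps keep within that. The def2-SVP basis is too small for the bonds of oxidised sulfur. With the geometries unchanged, a better level, ωB97M-V/def2-TZVP, gives this step a barrier of 37.7 kcal/mol and a reaction energy of +21.6 kcal/mol. At ωB97M-V/def2-TZVP the median reaction energy for this step's class would be about +22 kcal/mol in place of +12.3 kcal/mol. At ωB97M-V/def2-TZVP the median reaction energy for the 1,3-dipolar cycloaddition of a diazo compound to an alkene would be about -31 kcal/mol in place of -23.1 kcal/mol.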